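Question: in `C[C:9](C)=[S+:3][O-:7].C[Si](C)(C)C[C:8]#[CH:6]>>C[Si](C)(C)C[C:8]1=[CH:6][C:9](C)(C)[S:3][O:7]1`, which bonds are new on the product side, which are gone, and where does this step stand in its class?

C9 bears two methyl groups and is joined to S3 by a double bond, with O7 on S3; C6 is the terminal alkyne carbon and bears one hydrogen, and C8 bears a methylene group that links it to a trimethylsilyl group. As drawn, from left to right, this step is a 1,3-dipolar cycloaddition of a sulfine (a thiocarbonyl oxide) to an alkyne.

The sulfine on the left is a neutral molecule with separated formal charges, plus on S3 and minus on O7. Its partner is a terminal alkyne, with C6 and C8 joined by a triple bond. The product is one neutral molecule, a five-membered ring of three carbons, one sulfur and one oxygen. C9-C6 is a new bond that joins the two molecules, and O7-C8 is the other new bond, which closes the ring. No link between two atoms is gone: C9-S3 drops to a single bond, and C6-C8 drops to a double bond. S3 and O7 carry no formal charge in the product. The methylene group with its trimethylsilyl group hangs from C8 outside the ring.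

By reaction energy is meant the difference between the separate, relaxed molecules of the two sides; only the level of the energy changes: the geometries are those of B3LYP-D3(BJ)/def2-SVP; all energies are electronic energies in the gas phase. From B3LYP/def2-SVP to B3LYP-D3(BJ)/def2-SVP this step's reaction energy goes from -52.5 kcal/mol to -60.7 kcal/mol: a shift of -8.2 kcal/mol. In this class, with 679 steps counted, the shift has its median at -8.7 kcal/mol; -10.6 kcal/mol to -6.5 kcal/mol holds eight of ten; among those counted, this step lies inside that span. For a further step in this class, its reaction energy at B3LYP/def2-SVP less 8.7 kcal/mol stands for the one at B3LYP-D3(BJ)/def2-SVP, usually to within 2.2 kcal/mol, that span's farthest reach from its median; such a margin covers the move from one level to the other and says nothing of the error left at the second. Applied to this step, the rule turns -52.5 kcal/mol into -61.2 kcal/mol (less 8.7 kcal/mol), against -60.7 kcal/mol at B3LYP-D3(BJ)/def2-SVP, a gap of 0.5 kcal/mol, inside the margin.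

How often such an estimate holds was counted on some computed cases of the class; for further cases it may hold less often.

The def2-SVP basis is too small for the bonds of oxidised sulfur. On the same geometries the more reliable ωB97M-V/def2-TZVP gives this step a reaction energy of -49.2 kcal/mol.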